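`[CH:7]#[N+:3][S-:8].CC(=O)O[CH:4]=[C:2](C)C`

Two bonds have to be made on this board, C7-C2 and S8-C4, in the step `[CH:7]#[N+:3][S-:8].CC(=O)O[CH:4]=[C:2](C)C>>CC(=O)O[C@H:4]1[S:8][N:3]=[CH:7][C:2]1(C)C`. As drawn, from left to right, this step is a 1,3-dipolar cycloaddition of a nitrile sulfide to an alkene. Let us read the drawing slowly. In the left partner the chain runs C7, N3, S8 in a row. C7 carries one hydrogen and a triple bond to N3; N3 bears the formal positive charge, and S8, bonded to N3 alone, bears the formal negative charge. In the right partner C4 carries one hydrogen and the acetoxy group through its oxygen, C2 carries two methyl groups, and a double bond joins C2 and C4. C7 and S8 are the ends of the chain, and C2 and C4 are the ends of the double bond, so a ring can close across these four atoms.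

Nothing is drawn as broken outright. C2-C4 drops to a single bond, and C7-N3 is drawn triple on the left of the arrow and double on the right. N3 stays bonded to C7 and S8 and gains no new partner. The product holds a five-membered ring. Walking round it we meet C4, S8, N3, C7 and C2, and then C4 again. So C7, the carbon with the hydrogen, ends up bonded to C2, the carbon with the two methyl groups, and S8 ends up bonded to C4, the carbon with the acetoxy group. Those groups come through unchanged on neighbouring ring atoms.

That is what the structures give us; the rest needs the calculation. Two conventions go up on the board now. What follows is electronic energy at B3LYP-D3(BJ)/def2-SVP in the gas phase wherever nothing else is named, with each barrier counted from the complex of the two partners. By bond order is meant the Wiberg bond order in the IAO basis, by charge the IAO charge. The path runs in one stage.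

Where does the transition state lie? The transition state comes at 25% of the stretch of the path in which the bonds change. How far have the bond changes come there? Judged by how far the bond changes have come at the transition state, 26% on average (under 40% early, over 60% late), the transition state is early; the per cent of the stretch says where it lies on the way, which is another measure. How high does it stand? The climb comes out as a 12.2 kcal/mol barrier in electronic energy above the complex of the two partners at B3LYP-D3(BJ)/def2-SVP in the gas phase, beside a 15.7 kcal/mol barrier in electronic energy above the complex of the two partners at ωB97M-V/def2-TZVP//B3LYP-D3(BJ)/def2-SVP in the gas phase.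

Now the two new bonds. What do C7-C2 and S8-C4 look like further along the stretch? At 51% of the stretch of the path in which the bonds change the electronic energy at B3LYP-D3(BJ)/def2-SVP in the gas phase is 0.6 kcal/mol above the complex of the two partners, with C7-C2 at 1.72 Å (bond order 0.77), S8-C4 at 2.72 Å (0.53). And what do C7-C2 and S8-C4 show toward its close? At 98% of that stretch the energy is -29.1 kcal/mol, with C7-C2 at 1.53 Å (bond order 0.96), S8-C4 at 2.08 Å (0.86). The point at 98% of that stretch is not the path's end: its energy stands 8.7 kcal/mol above the minimum at the product end of the path. The calculation gives a -37.8 kcal/mol reaction energy in electronic energy between the minima at the two ends of the path at B3LYP-D3(BJ)/def2-SVP in the gas phase. On the same geometries the more reliable ωB97M-V/def2-TZVP gives this step a reaction energy of -48.3 kcal/mol.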